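`Cl[C:9]#[N+:2][O-:5].C/[CH:8]=[CH:3]\CO`

The ring of atoms in which the bonds change has five members: C9, N2, O5, C3 and C8. The reaction as drawn is `Cl[C:9]#[N+:2][O-:5].C/[CH:8]=[CH:3]\CO>>C[C@H:8]1[C:9](Cl)=[N:2][O:5][C@H:3]1CO`. The step drawn here, read from left to right, is a 1,3-dipolar cycloaddition of a nitrile oxide to an alkene.

Which molecules stand on each side? On the left is the nitrile oxide `Cl[C:9]#[N+:2][O-:5]`, with a triple bond C9-N2, a positive formal charge on N2 and a negative one on O5. Beside it is the alkene `C/[CH:8]=[CH:3]\CO`, with its double bond C8-C3. On the right is one molecule, the product `C[C@H:8]1[C:9](Cl)=[N:2][O:5][C@H:3]1CO`, whose ring holds all five of the atoms named.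

Which bonds are new on the product side? Two bonds form: C9-C8 and O5-C3. Each joins one end of the nitrile oxide to one end of the alkene.

Which bonds are gone? The double bond C8-C3 drops to a single bond. The triple bond C9-N2 is drawn as a double bond on the product side, and the formal charges on N2 and O5 are gone from the drawing.

What sits at the reacting atoms? C9 carries chlorine, C8 a methyl group and C3 a hydroxymethyl group. The alkene is drawn with these last two groups cis, and the product is drawn with C8 and C3 as stereocentres.

The class is one in which two molecules become one; both reaction energies are differences between the separate, relaxed molecules of the two sides, product side less reactant side; geometries, harmonic frequencies and energies are all computed at B3LYP-D3(BJ)/def2-SVP in the gas phase.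

This step's reaction energy: -58.7 kcal/mol in electronic energy, -54.2 kcal/mol with zero-point energy; the correction is +4.5 kcal/mol.

Every vibration keeps some energy even at absolute zero, its zero-point energy; two molecules end as one, so free motion has turned into further vibrations, and the product side holds more zero-point energy.

Taking every class together, over 22,029 computed steps in which two molecules become one, none larger than 28 non-hydrogen atoms, around a median of +4.5 kcal/mol, four in five of the corrections lie from +3.4 kcal/mol to +5.6 kcal/mol; for a similar step of a class not counted here: add 4.5 kcal/mol to its electronic reaction energy; margin 1.1 kcal/mol. That count is mostly of cycloadditions, though, and a whole class of any kind can lie outside its margin.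

+3.8 kcal/mol is the median correction of 1,539 counted steps of this one class; four in five of them lie from +3.0 kcal/mol to +4.6 kcal/mol; the step told here stands inside that range.

The class's rule gives a further step's reaction energy with zero-point energy as its electronic reaction energy plus 3.8 kcal/mol, give or take 0.8 kcal/mol, as far as that range reaches from the median; neither margin says how accurate a reaction energy is at this level: each measures the spread of the correction.

On this step the rule by the count of molecules gives -54.2 kcal/mol, which is the computed value to the tenth.

Worked with the class's median, -58.7 kcal/mol plus 3.8 kcal/mol comes to -54.9 kcal/mol, 0.7 kcal/mol from the computed -54.2 kcal/mol, inside the class's margin of 0.8 kcal/mol; here the coarser rule comes nearer. With the geometries unchanged, a better level, ωB97M-V/def2-TZVP, gives this step an electronic reaction energy of -66.2 kcal/mol.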